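I start from the drawing. `C[Se@@:7](=[O:3])[C@:6]1(c2ccccc2)CCC[CH2:1]1>>C[Se:7][OH:3].c1ccc([C:6]2=[CH:1]CCC2)cc1` I read the reactant atom by atom. Se7 carries a methyl group, O3 and C6. O3 is drawn double to Se7. C6 carries a phenyl group and Se7, and it belongs to a carbon ring. The ring holds five carbon atoms. C1 is the ring atom next to C6, and it carries H1. The other ring neighbour of C6 is a methylene carbon, and it has no label. C6 carries no hydrogen.

The step drawn here, read from left to right, is a selenoxide syn elimination.

Now I list what the drawing demands. H1 goes from C1 to O3. H1-O3 forms. H1-C1 breaks. C6-Se7 breaks. C1-C6 rises to a double bond. O3-Se7 drops to a single bond. That gives two products. One keeps Se7 with its methyl group and with O3, which now holds the former H1. The other keeps the ring and the phenyl group, with C1-C6 as its double bond. The atoms H1, O3, C1, C6 and Se7 are the ones I follow. H1 sits in two of the bonds that are drawn to change, and Se7 in two others.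

Before any number I fix the terms. By bond order is meant the Wiberg bond order in the IAO basis, by charge the IAO charge. Unless something else is named, an energy here is an electronic energy at B3LYP-D3(BJ)/def2-SVP in the gas phase, and a barrier is counted from the minimum at the reactant end of the path.

I look at H1 and at C6-Se7. In the calculation, at 50% of the stretch of the path in which the bonds change the electronic energy at B3LYP-D3(BJ)/def2-SVP in the gas phase is 8.8 kcal/mol above the minimum at the reactant end of the path, with H1-O3 at 1.65 Å (bond order 0.15), H1-C1 at 1.14 Å (0.77), C6-Se7 at 2.58 Å (0.47).

Where does the transition state lie? 65% of the stretch of the path in which the bonds change lies before the transition state. How far have the bonds come there? Judged by how far the bond changes have come at the transition state, 44% on average (under 40% early, over 60% late), the transition state is central; the per cent of the stretch says where it lies on the way, which is another measure. How high is the transition state? The climb comes out as a 10.8 kcal/mol barrier above the minimum at the reactant end of the path, in electronic energy at B3LYP-D3(BJ)/def2-SVP in the gas phase. Beside it stands a 20.8 kcal/mol barrier above the minimum at the reactant end of the path, in electronic energy at ωB97M-V/def2-TZVP//B3LYP-D3(BJ)/def2-SVP in the gas phase.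

Do H1-C1 and H1-O3 change together or one after the other? Along the path H1-C1 and H1-O3 change together. Which of the two has come further at the transition state? At the transition state, H1-C1 and H1-O3 are about equally far along. Along the path the bonds change in one stage.

I turn to O3 and H1 again, and to C6-Se7. On the computed path, at 97% of the stretch of the path in which the bonds change the electronic energy at B3LYP-D3(BJ)/def2-SVP in the gas phase is 4.8 kcal/mol below the minimum at the reactant end of the path, with H1-O3 at 0.99 Å (bond order 0.78), H1-C1 at 1.83 Å (0.08), C6-Se7 at 2.87 Å (0.07). From the point at 97% of that stretch the energy has 8.7 kcal/mol yet to fall to the minimum at the product end of the path. For the step, the calculation gives a -13.5 kcal/mol reaction energy between the minima at the two ends of the path, in electronic energy at B3LYP-D3(BJ)/def2-SVP in the gas phase.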